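Let us put the step on the board: `c1ccc([C:8]#[N+:7][S-:1])cc1.C/[CH:4]=[CH:6]/c1ccoc1>>C[C@@H:4]1[S:1][N:7]=[C:8](c2ccccc2)[C@H:6]1c1ccoc1`.

We start with the left partner. A phenyl ring sits on C8, and C8 is joined by a triple bond to N7, which carries the positive formal charge. S1 hangs on N7 and carries the negative formal charge, with nothing else attached to it. Now the other partner. C4 and C6 share the double bond, drawn trans. C4 carries a methyl group and one hydrogen; C6 carries a furan ring and one hydrogen.

On the right of the arrow the formal charges are gone, and the molecule as drawn holds a five-membered ring of one sulfur, one nitrogen and three carbons. Following the labels round that ring, we find S1 tied to the methyl-bearing C4, and C8, still with its phenyl ring, tied to the furan-bearing C6. Two bonds form, then: C8-C6 and S1-C4. C6-C4 drops to a single bond. C8-N7 is drawn triple on the left and double on the right. The sulfur-nitrogen bond is drawn on both sides.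

As drawn, from left to right, this step is a 1,3-dipolar cycloaddition of a nitrile sulfide to an alkene.

We want to walk along the path with numbers in hand, and two conventions go on the board. The level is B3LYP-D3(BJ)/def2-SVP in the gas phase, the energies are given in electronic energy and a barrier is counted from the complex of the two partners, unless something else is named. By bond order is meant the Wiberg bond order in the IAO basis, by charge the IAO charge.

We keep our eyes on C8 and C6, and on S1 and C4, where the point at 24% of the stretch of the path in which the bonds change has an electronic energy at B3LYP-D3(BJ)/def2-SVP in the gas phase of 14.3 kcal/mol above the complex of the two partners, with 2.42 Å for C8-C6 (bond order 0.13), 2.71 Å for S1-C4 (0.17).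

Where does the transition state lie on that stretch? The transition state comes at 40% of the stretch of the path in which the bonds change.

How high is the barrier we have to cross? The climb comes out as a barrier of 16.3 kcal/mol above the complex of the two partners, in electronic energy at B3LYP-D3(BJ)/def2-SVP in the gas phase. Beside it stands a barrier of 18.1 kcal/mol above the complex of the two partners, in electronic energy at ωB97M-V/def2-TZVP//B3LYP-D3(BJ)/def2-SVP in the gas phase.

How far have the two forming bonds come at the saddle point, and does that make the transition state early or late? At the transition state the two forming bonds stand, on average, at 32% of their change in bond order; under 40% counts as early and over 60% as late, so it is early; the per cent of the stretch measures something else, the place on the way.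

As for the outline of the whole, the path has a single stage.

Going on towards the right of the arrow, we return to C8, C6, S1 and C4, where the point at 97% of the stretch of the path in which the bonds change has an electronic energy at B3LYP-D3(BJ)/def2-SVP in the gas phase of 15.7 kcal/mol below the complex of the two partners, with 1.58 Å for C8-C6 (bond order 0.92), 2.07 Å for S1-C4 (0.88).

The point at 97% of that stretch is not the path's end: its energy stands 14.0 kcal/mol above the minimum at the product end of the path. The calculation finds a reaction energy that comes to -29.7 kcal/mol between the minima at the two ends of the path, in electronic energy at B3LYP-D3(BJ)/def2-SVP in the gas phase. This step's reaction energy is better taken from ωB97M-V/def2-TZVP, which on the same geometries gives -40.0 kcal/mol.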